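`C[C:2]1=[C:9](C2CC2)[C@@H:5]2CC[C@H:6]1[C:7]2=[O:8]`

A methyl group on C2 and a cyclopropyl ring on C9 are the groups that stand at the reacting atoms of `C[C:2]1=[C:9](C2CC2)[C@@H:5]2CC[C@H:6]1[C:7]2=[O:8]>>C[C:2]1=[CH:6]CC[CH:5]=[C:9]1C1CC1.[C-:7]#[O+:8]`: C2 and C9 are the two carbons of the alkene, and the carbonyl carbon C7 is joined to C5 and C6. The step drawn here, read from left to right, is a cheletropic loss of carbon monoxide from a cyclic ketone to a diene.

What is the reactant? It is a bridged bicyclic ketone whose core has seven ring carbons. C5 and C6 are the bridgeheads, each bearing one hydrogen, and both are drawn as stereocentres. Three bridges link them: the carbonyl carbon C7 with its oxygen O8, a pair of methylene carbons, and the alkene pair. C5 is bonded to C9, and C6 is bonded to C2.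

Which bonds change? C5-C7 breaks, and C6-C7 breaks in the same step, so the one-carbon bridge is lost with its oxygen. C5-C9 rises to a double bond, C2-C6 rises to a double bond, and C9-C2 drops to a single bond. C7-O8, drawn double in the ketone, is drawn triple in the departing molecule, with a formal negative charge on C7 and a formal positive charge on O8. The methyl group, the cyclopropyl ring and the two methylene carbons take part in none of these changes.

What is new in the products? `C[C:2]1=[CH:6]CC[CH:5]=[C:9]1C1CC1` is a six-membered ring with two double bonds, a diene in which C5 and C6 are alkene carbons that each bear one hydrogen. Beside it stands carbon monoxide, `[C-:7]#[O+:8]`.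

Electronic energies in the gas phase, barriers from the reactant at its lowest located minimum; both levels on geometries from B3LYP-D3(BJ)/def2-SVP.

37.0 kcal/mol at B3LYP-D3(BJ)/def2-SVP, 34.8 kcal/mol at B3LYP-D3(BJ)/def2-TZVP: this step's barrier moves by -2.2 kcal/mol between the two. Of its class 378 steps are computed alike: for them that move has a median of -3.5 kcal/mol, and eight of ten lie between -4.0 kcal/mol and -2.7 kcal/mol: this step lies over the upper end of that span. The barrier at B3LYP-D3(BJ)/def2-SVP with the class's median added came within 0.8 kcal/mol of the barrier at B3LYP-D3(BJ)/def2-TZVP in eight of ten or more of these steps: allow for as much on a next step of the class. This step's own sum, 33.5 kcal/mol, misses its barrier at B3LYP-D3(BJ)/def2-TZVP by 1.3 kcal/mol: more than the allowance.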